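In `C/[N+:2]([O-:3])=[CH:1]/c1cccc(Cl)c1`, C1 carries one hydrogen and a chlorophenyl ring and is double-bonded to N2. N2 bears a methyl group and a formal positive charge, and O3, singly bonded to N2, bears a formal negative charge. In `OC[C:6]#[CH:5]`, the terminal carbon C5 carries one hydrogen, and C6, triply bonded to C5, carries a hydroxymethyl group. The drawn product is `C[N:2]1[O:3][CH:5]=[C:6](CO)[C@H:1]1c1cccc(Cl)c1`, which contains a five-membered ring holding one nitrogen, one oxygen and three carbons. The formal charges on N2 and O3 are gone there.

The step drawn here, read from left to right, is a 1,3-dipolar cycloaddition of a nitrone to an alkyne.

Two bonds form, C1-C6 and O3-C5. C1-N2 drops to a single bond, and C6-C5 drops to a double bond. The chain C1, N2, O3 supplies three ring atoms and the pair C5, C6 supplies two. C5 still carries its hydrogen in the product, and C6 still carries the hydroxymethyl group, next to C1 with its chlorophenyl ring.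

For the path itself, the level is B3LYP-D3(BJ)/def2-SVP in the gas phase, the energies are given in electronic energy and a barrier is counted from the complex of the two partners, unless something else is named. The charges are IAO charges and the bond orders are of Wiberg's kind, in the IAO basis. The atoms to look at are the two pairs that end up bonded, C1 with C6 and O3 with C5. At 26% of the stretch of the path in which the bonds change, the electronic energy at B3LYP-D3(BJ)/def2-SVP in the gas phase is 14.2 kcal/mol above the complex of the two partners, with C1-C6 at 2.43 Å (bond order 0.15), O3-C5 at 2.19 Å (0.19).

Where does the transition state lie? The transition state comes at 42% of the stretch of the path in which the bonds change. How high does it stand? The climb comes out as a 17.1 kcal/mol barrier at B3LYP-D3(BJ)/def2-SVP in the gas phase, in electronic energy, above the complex of the two partners. Beside it stands a 19.8 kcal/mol barrier at ωB97M-V/def2-TZVP//B3LYP-D3(BJ)/def2-SVP in the gas phase, in electronic energy, above the complex of the two partners. How far have the two forming bonds come at that point? Early or late is judged here by the bond orders: on average the two forming bonds have come 33% of their way at the transition state (early under 40%, late over 60%), which makes it early; the place on the way, in per cent of the stretch, is a second measure.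

Do C1-C6 and O3-C5 change together or one after the other? Along the path O3-C5 and C1-C6 change together. The path runs in one stage. At which place in the stretch does each of the two bonds reach its midpoint? C1-C6 is half changed at 55% of the stretch of the path in which the bonds change, and O3-C5 is half changed at 54% of that stretch.

The same two pairs, C1 with C6 and O3 with C5, are the atoms to read once more. At 99% of the stretch of the path in which the bonds change, the electronic energy at B3LYP-D3(BJ)/def2-SVP in the gas phase is 26.9 kcal/mol below the complex of the two partners, with C1-C6 at 1.59 Å (bond order 0.93), O3-C5 at 1.41 Å (1.01). The path goes on beyond the point at 99% of that stretch: the energy there is still 11.6 kcal/mol above the minimum at the product end of the path. The calculation gives a -38.5 kcal/mol reaction energy at B3LYP-D3(BJ)/def2-SVP in the gas phase, in electronic energy, between the minima at the two ends of the path.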